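Which bonds have to be made and broken between the labelled atoms in `O=[C:7]([CH:1]=[N+:3]=[N-:5])[CH2:9]Cc1ccccc1>>[N:5]#[N:3].O=[C:7]=[CH:1][CH2:9]Cc1ccccc1`? The step drawn here, read from left to right, is a Wolff rearrangement. C9-C1 has to be made, and C9-C7 and C1-N3 have to be broken. The reactant is an open-chain diazo ketone. C7 is its carbonyl carbon: it carries the oxygen by a double bond and has two carbon neighbours, C1 and C9. C1 is the diazo carbon. It bears one hydrogen, is joined to C7 by a single bond and is joined to N3 by a double bond. N3 carries a formal positive charge, and N5, the terminal nitrogen, carries a formal negative charge; the two are joined by a double bond as drawn. C9 is a methylene carbon. Beyond it lies a second methylene group, which carries an unsubstituted phenyl ring. This second methylene group and the phenyl ring stay as drawn on both sides of the arrow. At C9 the change is one of partner: C9 gives up C7 and takes C1, and it keeps its two hydrogens and its link to the second methylene group. At C1 the bond to N3 is lost, and the two nitrogen atoms leave the chain as a separate molecule. Two bonds keep their atoms and change in order: C7-C1 rises to a double bond, and N3-N5 rises to a triple bond. The products are dinitrogen, with no formal charge left on N3 or N5, and a ketene: C7 now bears two double bonds, one to the oxygen and one to C1, and C1 bears its hydrogen and C9. Both barriers count from the reactant at its lowest located minimum, at B3LYP-D3(BJ)/def2-SVP in the gas phase, with geometries and harmonic frequencies of that level; in this class one molecule passes through the saddle point. Zero-point energy is what a molecule's vibrations keep at absolute zero; a barrier takes in its change from starting point to saddle point. The barrier goes from 44.0 kcal/mol in electronic energy to 40.5 kcal/mol with zero-point energy: by -3.5 kcal/mol. In the 104 reactions counted for this class the median correction is -3.6 kcal/mol, four in five from -3.9 kcal/mol to -3.3 kcal/mol. A margin of 0.3 kcal/mol around the electronic barrier less 3.6 kcal/mol took in at least four in five of these reactions: keep it for a further reaction. For this reaction the median correction gives 40.4 kcal/mol, the computed barrier 40.5 kcal/mol: a gap of 0.1 kcal/mol, inside the margin. This step's electronic barrier is better taken from ωB97M-V/def2-TZVP, which on the same geometries gives 35.2 kcal/mol.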